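`FC(F)(F)[C:4]#[N+:3][S-:6].[CH2:8]=[CH2:9]>>FC(F)(F)[C:4]1=[N:3][S:6][CH2:9][CH2:8]1`

`[CH:4]#[N+:3][S-:6].[CH2:8]=[CH2:9]>>[CH:4]1=[N:3][S:6][CH2:9][CH2:8]1`

One class holds both reactions shown: taken from left to right as drawn, either one is a 1,3-dipolar cycloaddition of a nitrile sulfide to an alkene.

Most of the drawing is common to both. In the trifluoromethyl member and the hydrogen member alike, the left-hand side is two separate molecules: a nitrile sulfide, a chain of C4, N3 and S6 with a plus charge on N3 and a minus charge on S6, and ethene, with its two methylene ends C8 and C9. The right-hand side is one neutral molecule, a five-membered ring running C4, N3, S6, C9, C8. Two bonds are new there: C4-C8 and S6-C9. The triple bond C4-N3 of the left-hand side is drawn as a double bond on the right, and C8-C9 drops to a single bond. The one group that is changed is the substituent on C4: a trifluoromethyl group in the trifluoromethyl member, a hydrogen in the hydrogen member. On both sides of each reaction it stands directly on C4, an atom whose bonds change.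

Only the level changes; the reaction energies stay electronic and in the gas phase; at neither level is a structure relaxed again: reactants and products stand as optimised at B3LYP-D3(BJ)/def2-SVP; which member has the lower, that is the more negative, reaction energy is said only for differences above 1.0 kcal/mol; either member's reaction energy is a difference between the separate, relaxed molecules of the two sides: right-hand side less left-hand side.

For the reaction energy at M06-2X/def2-TZVP the calculation returns -60.5 kcal/mol for the trifluoromethyl member and -50.4 kcal/mol for the hydrogen member; the two differ by 10.1 kcal/mol, with the trifluoromethyl member the lower.

The trifluoromethyl member's reaction energy at ωB97M-V/def2-TZVP amounts to -64.7 kcal/mol, the hydrogen member's to -54.7 kcal/mol: the trifluoromethyl member is lower in reaction energy by 10.0 kcal/mol.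

The difference, the hydrogen member's reaction energy less the trifluoromethyl member's, is itself a reaction energy: that of a formal exchange, the hydrogen member's reaction run forwards and the trifluoromethyl member's run backwards.

The shifts from M06-2X/def2-TZVP to ωB97M-V/def2-TZVP are -4.2 kcal/mol (the trifluoromethyl member) and -4.3 kcal/mol (the hydrogen member); with its sign, the difference is +10.1 kcal/mol before and +10.0 kcal/mol after the change, 0.1 kcal/mol apart.

For this class the count runs over 1,131 pairs, which draw on 621 reactions: this change of level shifts a reaction energy by 6.0 kcal/mol and the difference within a pair by 0.4 kcal/mol, median sizes; in eight pairs out of ten the difference changes by at most 0.8 kcal/mol; for the 890 pairs that can be ranked at M06-2X/def2-TZVP, the ranking at ωB97M-V/def2-TZVP is the same in 823, reversed in none and too close to call in 67; this pair is part of that count.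

In the case of one more pair from this class, take the difference at ωB97M-V/def2-TZVP to be its value at M06-2X/def2-TZVP: within 0.8 kcal/mol of that value eight times out of ten; the lower member stays the lower in 823 of 890 pairs that can be ranked; one reaction energy alone shifts by 6.0 kcal/mol in the median, at least double the 0.4 kcal/mol of a difference; the accuracy of either level is not what these counts test.

This pair: a change of 0.1 kcal/mol in the difference, within the 0.8 kcal/mol that covers eight pairs in ten; at M06-2X/def2-TZVP as at ωB97M-V/def2-TZVP, the lower reaction energy belongs to the trifluoromethyl member.

How often such an estimate holds was counted on some computed cases of the class; for further cases it may hold less often.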